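`C/[N:9]=[N+:8](\C)[N-:7]C(=O)C(F)(F)F.C1CC1[CH:6]=[CH2:1]>>C[N:9]1[N:8](C)[N:7](C(=O)C(F)(F)F)[CH2:1][C@@H:6]1C1CC1`

`C/[N:9]=[N+:8](\C)[N-:7]C(=O)C(F)(F)F.CC(=O)O[CH:6]=[CH2:1]>>CC(=O)O[C@H:6]1[N:9](C)[N:8](C)[N:7](C(=O)C(F)(F)F)[CH2:1]1`

One class holds both reactions shown: taken from left to right as drawn, either one is a 1,3-dipolar cycloaddition of an azimine to an alkene.

One group is changed between the two structures: the cyclopropyl member has a cyclopropyl ring on the alkene, and the acetoxy member has an acetoxy group there. On the left-hand side of each reaction stand two molecules. One is the azimine, a chain of three nitrogens, N9, N8 and N7, with a methyl group on N9, a methyl group on N8 and a trifluoroacetyl group on N7. N8 carries the formal positive charge, N7 carries the formal negative charge, and N9-N8 is drawn as a double bond. The other molecule is the alkene, whose C6 bears the changed group and a hydrogen, and whose C1 is a methylene end. On the right-hand side of each reaction stands one molecule, a five-membered ring of N9, N8, N7, C1 and C6, with no formal charges. This ring has two bonds that the left-hand side does not have: N9-C6 and N7-C1. No bond is gone outright: N9-N8 drops to a single bond, and C6-C1 drops to a single bond. The changed group is attached directly to C6 on both sides, an atom whose bonds change. In the cyclopropyl member, a ring carbon of the group is the atom bonded to C6; in the acetoxy member, it is the ester oxygen of the group. On the right-hand side, C6 is a ring atom bonded to N9 and C1.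

Lower means further towards the negative; at 1.0 kcal/mol or less apart, two reaction energies are too close to call; right-hand side less left-hand side, taken between the separate, relaxed molecules of the two sides: that is either member's reaction energy; what is compared throughout is the electronic reaction energy at B3LYP-D3(BJ)/def2-SVP; structures are not part of the comparison: reactants and products are the gas-phase ones in both media.

In the gas phase the cyclopropyl member shows a reaction energy of -42.8 kcal/mol, the acetoxy member one of -48.1 kcal/mol: a difference of 5.3 kcal/mol, and the acetoxy member lies lower.

The cyclopropyl member has a reaction energy of -36.2 kcal/mol in a conductor-like polarizable continuum model of acetonitrile, the acetoxy member one of -41.8 kcal/mol, so that the acetoxy member lies 5.6 kcal/mol lower.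

On paper, the acetoxy member's reaction forwards and the cyclopropyl member's backwards add up to an exchange, whose energy is the acetoxy member's reaction energy less the cyclopropyl member's.

The shifts from the gas phase to the conductor-like model of acetonitrile are +6.6 kcal/mol (the cyclopropyl member) and +6.3 kcal/mol (the acetoxy member); the difference was -5.3 kcal/mol and becomes -5.6 kcal/mol: a change of 0.3 kcal/mol.

Within the class (289 counted pairs from 214 reactions), a reaction energy shifts by 6.1 kcal/mol in the median, a difference by 1.0 kcal/mol (sizes only); eight in ten differences change by 1.7 kcal/mol at most; a lower member can be named in the gas phase in 224 pairs: in the conductor-like model of acetonitrile the same member is lower in 193, the other in 1, and the call is too close in 30; this pair was itself counted.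

In the case of one more pair from this class, the difference in the conductor-like model of acetonitrile can be put equal to the one in the gas phase, a rule that is off by 1.7 kcal/mol or less eight times out of ten; in 193 of the 224 ranked pairs the lower member stays the same; the 1.0 kcal/mol of a difference compares with 6.1 kcal/mol for a reaction energy on its own: at least double; the counts compare one setting with the other and give no verdict on the continuum model.

This pair: a change of 0.3 kcal/mol in the difference, within the 1.7 kcal/mol that covers eight pairs in ten; and the acetoxy member keeps the lower reaction energy from the gas phase to the conductor-like model of acetonitrile.

How often such an estimate holds was counted on some computed cases of the class; for further cases it may hold less often.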